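Student: When a paper quotes "the barrier" of this cycloaddition, which number does it mean?

Tutor: Start with the structures. The diene `[CH2:7]=[CH:9]/[CH:5]=[CH:2]/Br` carries a bromine on its end carbon C2, while the other end, C7, is a plain methylene. The alkene partner `O=C/[CH:1]=[CH:6]/Cl` has an aldehyde group on C1 and a chlorine on C6. Two bonds form, C7-C1 and C2-C6, so a six-membered ring closes. C9-C5 rises to a double bond, while C7-C9, C5-C2 and C1-C6 drop to single bonds. In the product `O=C[C@H]1CC=C[C@H](Br)[C@@H]1Cl` the carbon with bromine is joined directly to the carbon with chlorine.

Seeing only these structures, the forecaster reasoned that the aldehyde group would pull electron density from the alkene and so ease the climb. It reasoned, however, that this pairing of ends should be the electronically less matched one, and that the two halogens would be brought side by side at a forming bond. The forecaster concluded that the climb should lie on the high side for such a pair. For the reaction energy, the forecaster expected a clear release from turning two pi bonds into two sigma bonds. It thought that the neighbouring halogen-bearing carbons would trim that release, and that bromine would give up its conjugation with the diene.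

Now a convention is needed: what follows is electronic energy at ωB97M-V/def2-TZVP on geometries from B3LYP-D3(BJ)/def2-SVP in the gas phase wherever nothing else is named, with each barrier counted from the separated molecules. The saddle point, a ring of six reacting atoms in the exo shape, comes with a barrier of 18.6 kcal/mol in electronic energy above the separated molecules at ωB97M-V/def2-TZVP//B3LYP-D3(BJ)/def2-SVP in the gas phase. On that height, the blind forecast of 25.0 kcal/mol for the barrier in electronic energy above the separated molecules at ωB97M-V/def2-TZVP//B3LYP-D3(BJ)/def2-SVP in the gas phase came out 6.4 kcal/mol too high. The product side lies at a -46.1 kcal/mol reaction energy in electronic energy between the separate, relaxed molecules of the two sides at ωB97M-V/def2-TZVP//B3LYP-D3(BJ)/def2-SVP in the gas phase. The blind forecast of -31.0 kcal/mol for the reaction energy in electronic energy between the separate, relaxed molecules of the two sides at ωB97M-V/def2-TZVP//B3LYP-D3(BJ)/def2-SVP in the gas phase came out 15.1 kcal/mol too high.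

The same saddle point can be quoted in other kinds of energy. As a first correction, going from electronic energy to electronic energy with zero-point energy at B3LYP-D3(BJ)/def2-SVP in the gas phase raises the barrier, counted from the separated molecules, by 1.8 kcal/mol. Next, going from electronic energy to enthalpy at B3LYP-D3(BJ)/def2-SVP in the gas phase moves the barrier, counted from the separated molecules, by 0.9 kcal/mol, which counts as about the same. The step to free energy is another matter: going from electronic energy to free energy (harmonic, 1 atm) at B3LYP-D3(BJ)/def2-SVP in the gas phase raises the barrier, counted from the separated molecules, by 15.4 kcal/mol. With the low modes treated differently, the calculation has a barrier of 34.5 kcal/mol in free energy (low modes after Grimme, 1 atm) above the separated molecules at ωB97M-V/def2-TZVP//B3LYP-D3(BJ)/def2-SVP in the gas phase.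

One choice remains, the standard state. The standard state of a free energy for dissolved species is a fixed concentration of one mole per litre for every species, in place of a fixed gas pressure. Quoted that way, the answer to your question becomes a barrier of 32.6 kcal/mol in free energy (low modes after Grimme, 1 M) above the separated molecules at ωB97M-V/def2-TZVP//B3LYP-D3(BJ)/def2-SVP in the gas phase.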